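Look at the drawing with me: `C[C:1]#[N+:5][S-:2].C/[CH:4]=[N:7]/c1ccc(F)cc1>>C[C:1]1=[N:5][S:2][N:7](c2ccc(F)cc2)[C@H:4]1C`. What sits on the reacting atoms? C1 carries a methyl group and has a triple bond to N5, and N5 is bonded to S2. You see a positive formal charge on N5 and a negative one on S2. In the other molecule, C4 carries a methyl group and one hydrogen, and it has a double bond to N7, which carries the fluorophenyl group. As drawn, from left to right, this step is a 1,3-dipolar cycloaddition of a nitrile sulfide to an imine. This way round is one of two ways in which these two partners could add; calculation alone does not settle which way such partners take in an experiment. Partner A is `C[C:1]#[N+:5][S-:2]`, which bears C1, S2 and N5, and partner B is `C/[CH:4]=[N:7]/c1ccc(F)cc1`, which bears C4 and N7.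

What has to change? Two bonds form, C1-C4 and S2-N7. As drawn, C1-N5 drops to a double bond and C4-N7 drops to a single bond. The product holds a five-membered ring. Now ask yourself three things. Is there an intermediate on the way? In what order do the new bonds appear? Which partner gives electrons?

Take the intermediate: the path runs in one stage. And the saddle point, what does it look like? The optimised structure has lengths of 2.04 Å for C1-C4 and 2.71 Å for S2-N7 at the transition state. The ring of the product then has a C1-C4 distance of 1.54 Å at the product end of the path and an S2-N7 distance of 1.77 Å. Charges are IAO charges and bond orders are Wiberg bond orders in the IAO basis, at B3LYP-D3(BJ)/def2-SVP. With that yardstick in hand, how far has each new bond come? You find C1-C4 with a bond order of 0.40 at the transition state and S2-N7 with a bond order of 0.23. In terms of progress, C1-C4 stands at 42% of its change in bond order, and S2-N7 stands at 26% of its change in bond order. Along the path C1-C4 changes before S2-N7. What motion carries you across? The saddle point has a single imaginary frequency of 461i cm-1, and of the stretching of the two forming bonds in the imaginary mode, C1-C4 makes up 94%. Where on the path are you, then? The saddle point is early.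

Who gives electrons? Partner A has given up 0.08 e of charge at the transition state, and partner B has taken up 0.08 e of charge at the transition state. Turn to the frontier orbitals: the gap from the HOMO of partner A to the LUMO of partner B at B3LYP-D3(BJ)/def2-SVP, 4.7 eV, is smaller than the gap from the HOMO of partner B to the LUMO of partner A at B3LYP-D3(BJ)/def2-SVP, 6.0 eV.

Now the energies. The level is ωB97M-V/def2-TZVP//B3LYP-D3(BJ)/def2-SVP in the gas phase, the energies are given in electronic energy and a barrier is counted from the complex of the two partners, unless something else is named. How high is the pass? The calculation gives a barrier that comes to 26.4 kcal/mol in electronic energy above the complex of the two partners at ωB97M-V/def2-TZVP//B3LYP-D3(BJ)/def2-SVP in the gas phase. What does it cost to bend each partner into shape? The electronic distortion energy of partner A at B3LYP-D3(BJ)/def2-SVP in the gas phase, 19.1 kcal/mol, is larger than that of partner B, 9.2 kcal/mol. Set the attraction between them beside those costs: the 19.1 kcal/mol of electronic energy to distort partner A, the 9.2 kcal/mol of electronic energy to distort partner B and the electronic interaction energy of -17.8 kcal/mol between them add up to the barrier of 10.5 kcal/mol in electronic energy above the separated molecules at B3LYP-D3(BJ)/def2-SVP in the gas phase. And where does the step end? The path closes with a reaction energy that comes to -23.9 kcal/mol in electronic energy between the minima at the two ends of the path at ωB97M-V/def2-TZVP//B3LYP-D3(BJ)/def2-SVP in the gas phase.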